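A: Start with the structures as drawn: `C[C:8]1=[C:9](c2ccncc2)[CH2:3]S[CH2:7]1>>C[c:8]1[c:9](-c2ccncc2)[cH:3]s[cH:7]1.[H][H]`. The sulfur joins C3 and C7, and each of these two ring carbons carries a hydrogen that matters here, H3 on C3 and H7 on C7.

B: And what stands next to those carbons?

A: C9 is bonded to C3 and bears the pyridyl group. C8 is bonded to C7 and bears the methyl group. The drawn double bond of the reactant joins C8 and C9.

B: Which bonds must change?

A: H3-C3 and C7-H7 break, and H3-H7 forms. The product ring is drawn aromatic, and a hydrogen molecule leaves it.

B: Give it a name.

A: As drawn, from left to right, this step is a loss of dihydrogen from a five-membered ring (a 1,4-elimination across the ring).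

B: What would someone predict from the drawing alone?

A: The forecaster pictured one concerted motion with no charge separation and no radical pair. It expected the methyl and pyridyl groups to matter little. The forecaster reasoned that a sulfur ring would gain less on becoming aromatic than an all-carbon ring. It concluded that the reaction should be less favourable than the all-carbon dehydrogenation. The forecaster argued that leaving out zero-point correction would penalise the product side further. It expected the reaction to be uphill.

B: And the barrier?

A: The forecaster reasoned that the hydrogens would have to reach bonding distance as the carbons rehybridize. It expected the weaker aromatic payoff and the uphill balance to push the transition state later and higher.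

B: So how high is the saddle point?

A: One convention for what comes next: unless something else is named, an energy here is an electronic energy at ωB97M-V/def2-TZVP on geometries from B3LYP-D3(BJ)/def2-SVP in the gas phase and a barrier is counted from the reactant at its lowest located minimum. The step has a barrier of 62.6 kcal/mol at ωB97M-V/def2-TZVP//B3LYP-D3(BJ)/def2-SVP in the gas phase, in electronic energy, above the reactant at its lowest located minimum. The blind forecast of 52.0 kcal/mol for the barrier in electronic energy above the reactant at its lowest located minimum at ωB97M-V/def2-TZVP//B3LYP-D3(BJ)/def2-SVP in the gas phase lies 10.6 kcal/mol under the calculated value.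

B: Is there a second place to count from?

A: Starting from the path's own end, the step has a barrier of 62.6 kcal/mol at ωB97M-V/def2-TZVP//B3LYP-D3(BJ)/def2-SVP in the gas phase, in electronic energy, above the minimum at the reactant end of the path.

B: Same geometries, other levels?

A: On the geometries optimised at B3LYP-D3(BJ)/def2-SVP, the saddle point's and those of the minima on both sides, the barrier in electronic energy above the reactant at its lowest located minimum in the gas phase comes to 59.2 kcal/mol at B3LYP-D3(BJ)/def2-SVP, 59.4 kcal/mol at B3LYP-D3(BJ)/def2-TZVP, 64.7 kcal/mol at ωB97X-D/def2-SVP, 64.3 kcal/mol at ωB97X-D/def2-TZVP and 62.6 kcal/mol at ωB97M-V/def2-TZVP.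

B: Take them one at a time against the geometry's own level.

A: With B3LYP-D3(BJ)/def2-SVP as the reference, B3LYP-D3(BJ)/def2-TZVP//B3LYP-D3(BJ)/def2-SVP moves the barrier, counted from the reactant at its lowest located minimum, by no more than 0.2 kcal/mol, in electronic energy in the gas phase: the two values count as about the same. With B3LYP-D3(BJ)/def2-SVP as the reference, ωB97X-D/def2-SVP//B3LYP-D3(BJ)/def2-SVP gives a barrier, counted from the reactant at its lowest located minimum, that is 5.5 kcal/mol higher, in electronic energy in the gas phase. With B3LYP-D3(BJ)/def2-SVP as the reference, ωB97X-D/def2-TZVP//B3LYP-D3(BJ)/def2-SVP gives a barrier, counted from the reactant at its lowest located minimum, that is 5.1 kcal/mol higher, in electronic energy in the gas phase.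

B: Where does the step lead?

A: The step ends with a reaction energy of 15.1 kcal/mol at ωB97M-V/def2-TZVP//B3LYP-D3(BJ)/def2-SVP in the gas phase, in electronic energy, between the minima at the two ends of the path. The calculation also shows a reaction energy of 14.7 kcal/mol at B3LYP-D3(BJ)/def2-SVP in the gas phase, in electronic energy, between the minima at the two ends of the path. The products come to a reaction energy of 16.5 kcal/mol at ωB97M-V/def2-TZVP//B3LYP-D3(BJ)/def2-SVP in the gas phase, in electronic energy, between the separate, relaxed molecules of the two sides. The blind forecast of 11.0 kcal/mol for the reaction energy in electronic energy between the separate, relaxed molecules of the two sides at ωB97M-V/def2-TZVP//B3LYP-D3(BJ)/def2-SVP in the gas phase lies 5.5 kcal/mol under the calculated value.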